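`CC(=O)c1cccc([C:2]#[N+:6][S-:5])c1.Br[C:9]#[CH:1]`

C2 carries an aryl ring with an acetyl group in the meta position, and it is triply bonded to N6. N6 bears a positive formal charge and is joined to S5, which bears a negative one. In the other molecule, bromine sits on C9 and hydrogen on C1, with a triple bond between these two carbons. The reaction as drawn is `CC(=O)c1cccc([C:2]#[N+:6][S-:5])c1.Br[C:9]#[CH:1]>>CC(=O)c1cccc(-[c:2]2[n:6][s:5][c:9](Br)[cH:1]2)c1`.

The step drawn here, read from left to right, is a 1,3-dipolar cycloaddition of a nitrile sulfide to an alkyne.

Which bonds must form? Two do, C2-C1 and S5-C9. Bromine stays on C9 and the aryl ring stays on C2. The product has a five-membered ring of three carbons, one nitrogen and one sulfur.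

What should it cost to reach the saddle point, and what should the step release? The forecaster thought that the dipole's weak nitrogen-sulfur linkage and small frontier-orbital gap should ease the addition. The forecaster reasoned that bromine made the alkyne a somewhat better acceptor. The forecaster argued that bending both linear fragments toward the ring geometry was the main cost and set the barrier. The forecaster reasoned that the dipole and a triple bond were traded for two new sigma bonds inside a stable ring, and that this should release a great deal of energy.

How high is the barrier, then? Unless something else is named, an energy here is an electronic energy at ωB97M-V/def2-TZVP on geometries from B3LYP-D3(BJ)/def2-SVP in the gas phase, and a barrier is counted from the separated molecules. The saddle point stands at a 12.0 kcal/mol barrier in electronic energy above the separated molecules at ωB97M-V/def2-TZVP//B3LYP-D3(BJ)/def2-SVP in the gas phase. The blind forecast of 11.0 kcal/mol for the barrier in electronic energy above the separated molecules at ωB97M-V/def2-TZVP//B3LYP-D3(BJ)/def2-SVP in the gas phase came out 1.0 kcal/mol too low, which counts as a hit.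

Is there another starting point for the count? The partners form a complex at the reactant end of the path, and this minimum is a starting point of its own. The climb from it comes to a 17.1 kcal/mol barrier in electronic energy above the complex of the two partners at ωB97M-V/def2-TZVP//B3LYP-D3(BJ)/def2-SVP in the gas phase.

How far apart do the two zeros lie? Counted from the complex of the two partners the barrier in electronic energy at B3LYP-D3(BJ)/def2-SVP in the gas phase is 7.4 kcal/mol higher than counted from the separated molecules. One caution: in a basis of this size each partner borrows the other's basis functions once the two are close, which lowers the complex and the transition state by a few kcal/mol against the separated molecules (basis-set superposition).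

What do other levels give on the same structures? Keeping the structures of the saddle point and of the minima on both sides as B3LYP-D3(BJ)/def2-SVP gave them, the barrier in electronic energy above the separated molecules in the gas phase is 7.9 kcal/mol at B3LYP-D3(BJ)/def2-SVP, 14.8 kcal/mol at B3LYP/6-31G(d), 7.7 kcal/mol at PBE0-D3(BJ)/def2-SVP, 9.4 kcal/mol at PBE0-D3(BJ)/def2-TZVP and 12.0 kcal/mol at ωB97M-V/def2-TZVP. Each alternative can be set against the level that produced the geometries. In electronic energy in the gas phase, the change from B3LYP-D3(BJ)/def2-SVP to B3LYP/6-31G(d)//B3LYP-D3(BJ)/def2-SVP raises the barrier, counted from the separated molecules, by 6.9 kcal/mol. Next, in electronic energy in the gas phase, the change from B3LYP-D3(BJ)/def2-SVP to PBE0-D3(BJ)/def2-SVP//B3LYP-D3(BJ)/def2-SVP moves the barrier, counted from the separated molecules, by 0.2 kcal/mol, which counts as about the same. Then, in electronic energy in the gas phase, the change from B3LYP-D3(BJ)/def2-SVP to PBE0-D3(BJ)/def2-TZVP//B3LYP-D3(BJ)/def2-SVP raises the barrier, counted from the separated molecules, by 1.4 kcal/mol.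

What happens when a continuum takes the place of the vacuum? Going from the gas phase to a conductor-like polarizable continuum model of acetonitrile at B3LYP-D3(BJ)/def2-SVP, in electronic energy, raises the barrier, counted from the separated molecules, by 1.9 kcal/mol. Next, going from the gas phase to the SMD (solvation model based on density) continuum model of acetonitrile at B3LYP-D3(BJ)/def2-SVP, in electronic energy, raises the barrier, counted from the separated molecules, by 1.5 kcal/mol. Last, going from the gas phase to the SMD (solvation model based on density) continuum model of toluene at B3LYP-D3(BJ)/def2-SVP, in electronic energy, raises the barrier, counted from the separated molecules, by 1.3 kcal/mol.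

Where does the step lead? The calculation has a -78.0 kcal/mol reaction energy in electronic energy between the minima at the two ends of the path at B3LYP-D3(BJ)/def2-SVP in the gas phase. The path ends with a -86.6 kcal/mol reaction energy in electronic energy between the minima at the two ends of the path at ωB97M-V/def2-TZVP//B3LYP-D3(BJ)/def2-SVP in the gas phase. The step shows a -91.7 kcal/mol reaction energy in electronic energy between the separate, relaxed molecules of the two sides at ωB97M-V/def2-TZVP//B3LYP-D3(BJ)/def2-SVP in the gas phase. The blind forecast of -72.0 kcal/mol for the reaction energy in electronic energy between the separate, relaxed molecules of the two sides at ωB97M-V/def2-TZVP//B3LYP-D3(BJ)/def2-SVP in the gas phase came out 19.7 kcal/mol too high.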